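Which bonds have to be made and broken in the step `COC(=O)[C:8]1=[C:7](c2ncco2)[C@@H:4]2O[C@H:3]1[CH:2]=[CH:1]2>>COC(=O)[c:8]1[c:7](-c2ncco2)[cH:4]o[cH:3]1.[CH:1]#[CH:2]`?

As drawn, from left to right, this step is a retro-Diels-Alder loss of an alkyne from a 7-oxanorbornadiene to a furan. Two bonds have to break, C4-C1 and C3-C2, and no pair of atoms that stands unbonded in the reactant becomes bonded. The other changes lie in bonds that are present on both sides. C4-C7 rises to a double bond, and C8-C3 rises to a double bond. C7-C8 drops to a single bond, and C2-C1 rises to a triple bond.

The reactant is a bicycle with two bridgehead carbons, C3 and C4, each bearing one hydrogen. Three bridges join them: an oxygen atom, the carbons C1 and C2, and the carbons C7 and C8. C1 and C2 are linked by a double bond and each bears one hydrogen. C7 and C8 are also linked by a double bond, and both carry substituents in place of hydrogen. C8 bears the methyl ester group through its carbonyl carbon. C7 bears an oxazole ring through the ring carbon that stands between the ring nitrogen and the ring oxygen. The six carbons C1, C2, C3, C8, C7 and C4 form a six-membered ring, and the bridging oxygen spans it from C3 to C4.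

The new ring in the larger product is a furan, made up of the former bridging oxygen with C3, C8, C7 and C4. Its two carbons next to the oxygen, C3 and C4, each bear a hydrogen, and its other two carry the ester group and the oxazole ring. The second product is ethyne, made up of C1 and C2, each with its hydrogen.

Counted from the reactant at its lowest located minimum; in this class one molecule passes through the saddle point; all at B3LYP-D3(BJ)/def2-SVP, geometries and harmonic frequencies too, as an ideal gas at 298.15 K and 1 atm. A Gibbs free energy of activation adds to the electronic barrier the changes in zero-point energy, thermal enthalpy and, times minus the temperature, entropy. 39.0 kcal/mol in electronic energy, 34.7 kcal/mol in free energy: a correction of -4.3 kcal/mol. By itself the entropy term is -1.5 kcal/mol: on one molecule's way to the saddle point, translation and nearly all rotation stay as they were. Over 196 counted reactions of the class: a median of -3.8 kcal/mol, -4.4 kcal/mol to -3.0 kcal/mol for four in five; here it lies inside that range. What to try on a further reaction of the class: take off 3.8 kcal/mol, allow a margin of 0.8 kcal/mol; at least four cases in five stayed inside that. Here: 39.0 kcal/mol less 3.8 kcal/mol leaves 35.2 kcal/mol, against 34.7 kcal/mol computed: 0.5 kcal/mol apart, inside the margin.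

How often such an estimate holds was counted on some computed cases of the class; for further cases it may hold less often.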